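Let us put the step on the board and look at what has to change: `C[BH-:9](C)/[O+:6]=[CH:5]/Cc1cccc(F)c1>>C[B:9](C)[O:6][CH2:5]Cc1cccc(F)c1`. H9-C5 forms and B9-H9 breaks, and C5-O6 drops to a single bond. In the reactant, B9 carries two methyl groups and H9, along with the formal negative charge, and O6 carries the formal positive charge. C5 holds a hydrogen of its own and a methylene group that leads to the fluorinated ring. In the product, the former H9 sits on C5, O6 joins C5 to B9, and both formal charges are gone.

As drawn, from left to right, this step is a hydride shift from boron to carbon in the Lewis adduct of a borane and a carbonyl compound.

So what do we want to ask of this shift? How high is its saddle point? From which starting point do we count that height? And how does the number respond when we change the level of theory on the same geometries?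

We write one convention on the board: barriers are counted from the reactant at its lowest located minimum; unless something else is named they are given in electronic energy, in the gas phase, at ωB97M-V/def2-TZVP//B3LYP-D3(BJ)/def2-SVP. On that convention the calculation gives a 10.0 kcal/mol barrier in electronic energy above the reactant at its lowest located minimum at ωB97M-V/def2-TZVP//B3LYP-D3(BJ)/def2-SVP in the gas phase.

The minimum at the reactant end of the path is a starting point of its own. The same saddle point carries a 9.7 kcal/mol barrier in electronic energy above the minimum at the reactant end of the path at ωB97M-V/def2-TZVP//B3LYP-D3(BJ)/def2-SVP in the gas phase.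

Now we take the same geometries and other levels: the barrier in electronic energy above the reactant at its lowest located minimum in the gas phase, always with the saddle point and the minima on both sides as optimised at B3LYP-D3(BJ)/def2-SVP, comes to 11.0 kcal/mol at B3LYP-D3(BJ)/def2-SVP, 11.2 kcal/mol at M06-2X/6-31G(d), 10.3 kcal/mol at M06-2X/def2-TZVP, 10.7 kcal/mol at ωB97X-D/def2-SVP and 10.0 kcal/mol at ωB97M-V/def2-TZVP. Next we set each of these against the level of the geometry itself. Our opening comparison is this one: in electronic energy in the gas phase, the change from B3LYP-D3(BJ)/def2-SVP to M06-2X/6-31G(d)//B3LYP-D3(BJ)/def2-SVP moves the barrier, counted from the reactant at its lowest located minimum, by 0.2 kcal/mol, which counts as about the same. We write a second one beneath it: in electronic energy in the gas phase, the change from B3LYP-D3(BJ)/def2-SVP to M06-2X/def2-TZVP//B3LYP-D3(BJ)/def2-SVP moves the barrier, counted from the reactant at its lowest located minimum, by 0.7 kcal/mol, which counts as about the same. The third completes the column: in electronic energy in the gas phase, the change from B3LYP-D3(BJ)/def2-SVP to ωB97X-D/def2-SVP//B3LYP-D3(BJ)/def2-SVP moves the barrier, counted from the reactant at its lowest located minimum, by 0.3 kcal/mol, which counts as about the same.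

Where does the step lead us? The calculation finds a reaction energy of -49.3 kcal/mol in electronic energy between the minima at the two ends of the path at ωB97M-V/def2-TZVP//B3LYP-D3(BJ)/def2-SVP in the gas phase. The geometry's own level gives a reaction energy of -49.1 kcal/mol in electronic energy between the minima at the two ends of the path at B3LYP-D3(BJ)/def2-SVP in the gas phase.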